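Question: how does `C[C@@H](O)[C@](C)(N)C=O` split into `C/C=C(/C)N` and `O=CO`, in what sequence do the bonds change, and how high is the barrier?

Start with the drawn structures, given with labels as `C[C@@:9](N)([CH:5]=O)[C@@H:4](C)[OH:2]>>C/[C:9](N)=[CH:4]/C.O=[CH:5][OH:2]`. C9 is a carbon with four different neighbours: a methyl group, an amino group, the aldehyde carbon C5 and the carbinol carbon C4. C4 carries a methyl group, a hydrogen and the hydroxyl oxygen O2. C5 carries its carbonyl oxygen and a hydrogen. To reach the products, the hydroxyl group must move over as a whole. C5-O2 forms. C9-C5 breaks. C4-O2 breaks. C9-C4 rises to a double bond. That leaves the amino group on one end of the new alkene, and C5 ends up as the carbon of the acid. At the transition state the reacting atoms C4, C9, C5 and O2 form a ring of four atoms.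

What would one expect from the structures alone? The forecaster reasoned that the amino group on C9 would support the growing double bond and the loosening of the bond to C5. It thought that the carbonyl group would make C5 open to attack by the hydroxyl oxygen. The forecaster argued that O2 could reach C5 while still attached to C4, so that the oxygen transfer should come first and the scission of the carbon-carbon bond last. The path was therefore expected to have a single transition state but two recognisable stages. The forecaster judged that the saddle point should lie midway, since the four-centre arrangement would need progress in both kinds of bond change. The barrier was expected to be high for the ring and the carbon-carbon cleavage, and the forecaster thought that the amino and carbonyl groups would offset part of it.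

Now follow the computed path from the reactant end. For all that comes next, the level is B3LYP-D3(BJ)/def2-SVP in the gas phase and the energies are given in electronic energy, unless something else is named; a barrier is counted from the minimum at the reactant end of the path. Also, by bond order is meant the Wiberg bond order in the IAO basis. The thing to look at near the start is the contact between the hydroxyl oxygen and the aldehyde carbon: 26% into the stretch of the path in which the bonds change, the electronic energy at B3LYP-D3(BJ)/def2-SVP in the gas phase stands at 28.9 kcal/mol above the minimum at the reactant end of the path; C5-O2 is 1.85 Å long (bond order 0.30), C9-C5 is 1.59 Å long (0.87), C4-O2 is 1.58 Å long (0.84).

Where is the top of the path? In the calculation, the transition state lies at 61% of the stretch of the path in which the bonds change. On its position, the blind forecast that the transition state would be central holds: judged by how far the bond changes have come, the transition state is central. The climb to this point is a barrier in electronic energy above the minimum at the reactant end of the path at B3LYP-D3(BJ)/def2-SVP in the gas phase that comes to 56.2 kcal/mol. A single-point energy on the same geometries yields a barrier in electronic energy above the minimum at the reactant end of the path at ωB97M-V/def2-TZVP//B3LYP-D3(BJ)/def2-SVP in the gas phase that comes to 59.4 kcal/mol. Concerning the height, the blind forecast of 46.0 kcal/mol for the barrier in electronic energy above the minimum at the reactant end of the path at B3LYP-D3(BJ)/def2-SVP in the gas phase was 10.2 kcal/mol too low.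

Do the bonds change one after the other? As for the new bond and the carbon-carbon bond, along the path C5-O2 changes before C9-C5. For the two bonds at oxygen, along the path C5-O2 and C4-O2 change together. The blind forecast that C4-O2 would change before C9-C5 along the path stays open: the calculation does not settle it. With regard to the shape of the path, the forecast that the path would run in two stages does not hold: the path runs in one stage.

What remains is the product end, where the acid and the enamine fragment separate: 99% into the stretch of the path in which the bonds change, the electronic energy at B3LYP-D3(BJ)/def2-SVP in the gas phase stands at 24.1 kcal/mol above the minimum at the reactant end of the path; C5-O2 is 1.36 Å long (bond order 1.05), C9-C5 is 2.29 Å long (0.09), C4-O2 is 2.39 Å long (0.01).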